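`[CH2:2]=[N+:6]=[N-:4].C[Si](C)(C)[C:5](C)=[CH2:3]>>C[Si](C)(C)[C@:5]1(C)[N:4]=[N:6][CH2:2][CH2:3]1`

`[CH2:2]=[N+:6]=[N-:4].C[C:5]([N+](=O)[O-])=[CH2:3]>>C[C@@:5]1([N+](=O)[O-])[N:4]=[N:6][CH2:2][CH2:3]1`

Read from left to right, both reactions drawn here are of one class: each is a 1,3-dipolar cycloaddition of a diazo compound to an alkene.

Both reactions start from the same diazo compound, diazomethane, in which the methylene carbon C2 is bonded to the central nitrogen N6, and N6 to the terminal nitrogen N4. As drawn, N6 carries a formal positive charge and N4 a formal negative one. Both alkene partners also share a core: the methylene carbon C3 is double-bonded to C5, and C5 bears a methyl group. Two bonds form in each reaction: C2-C3 joins the diazo carbon to the methylene end of the alkene, and N4-C5 joins the terminal nitrogen to the substituted alkene carbon. C2-N6 drops to a single bond, and C3-C5 drops to a single bond. One group is changed, and it sits directly on C5, an atom that gains a bond. In the trimethylsilyl member, C5 carries a trimethylsilyl group, attached through silicon; in the nitro member, it carries a nitro group, attached through that group's nitrogen. Each product is a five-membered ring of C5, N4, N6, C2 and C3, with N4 and N6 double-bonded and with the methyl group and the changed group both on C5.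

For either member a barrier is the height above the separated molecules; the numbers compared are barriers at B3LYP-D3(BJ)/def2-SVP in the gas phase; one set of geometries, from B3LYP-D3(BJ)/def2-SVP, serves both kinds of energy, and the harmonic frequencies come from there too; gaps of 1.0 kcal/mol or less are left uncalled; 298.15 K and 1 atm, ideal gas, are the conditions of the free energies; at the saddle point the two molecules move as one: of two molecules' translation and rotation only one molecule's is left, and the free energy counts that loss where the electronic energy does not.

In electronic energy, the trimethylsilyl member has a barrier of 10.3 kcal/mol and the nitro member one of 5.6 kcal/mol: the nitro member has the lower barrier, by 4.7 kcal/mol.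

In free energy the calculation gives 23.9 kcal/mol for the trimethylsilyl member and 19.3 kcal/mol for the nitro member; the gap is 4.6 kcal/mol, and the lower barrier is the nitro member's.

The change from electronic energy to free energy moves the trimethylsilyl member's barrier by +13.6 kcal/mol and the nitro member's by +13.7 kcal/mol; the nitro member's barrier less the trimethylsilyl member's makes a gap of -4.7 kcal/mol before the change and of -4.6 kcal/mol after, a move of 0.1 kcal/mol.

With 124 pairs of 143 reactions of this class counted, a single barrier moves by a median of 13.7 kcal/mol, the gap of a pair by a median of 0.5 kcal/mol, signs left aside; eight of ten gaps stay within 1.0 kcal/mol; taken over the 103 pairs whose gap is called in electronic energy: the same order in free energy in 100, the other order in none, too close to call in 3; the class's count takes in this pair too.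

As for a further pair of this class, take the gap in electronic energy as the estimate of the gap in free energy, usually to within 1.0 kcal/mol; a single barrier is another matter: its median move, 13.7 kcal/mol, is at least twice the gap's, 0.5 kcal/mol; what is counted is what the change of the kind of energy does to a pair's gap, not the error of the harmonic treatment.

Worked on this pair: a move of 0.1 kcal/mol, within the allowance of 1.0 kcal/mol; the order of the two holds, with the nitro member the lower in electronic energy as in free energy.

How often such an estimate holds was counted on some computed cases of the class; for further cases it may hold less often.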